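`CC(=O)[N-:5]/[N+:7](C)=[N:2]/C.C/[CH:9]=[CH:6]/CC#N`

Which bonds have to be made and broken between N2, N5, C6 and C9? Look at the reaction as drawn: `CC(=O)[N-:5]/[N+:7](C)=[N:2]/C.C/[CH:9]=[CH:6]/CC#N>>CC(=O)[N:5]1[N:7](C)[N:2](C)[C@H:6](CC#N)[C@H:9]1C`. As drawn, from left to right, this step is a 1,3-dipolar cycloaddition of an azimine to an alkene.

Start with the left-hand molecule, `C/[N:2]=[N+:7](\C)[N-:5]C(C)=O`. You see a chain of three nitrogen atoms, running N5, N7, N2. N5 at one end carries the formal negative charge and an acetyl group. N7 in the middle carries the formal positive charge and a methyl group, and N2 at the other end carries a methyl group and is double-bonded to N7. Now the partner, `C/[CH:9]=[CH:6]/CC#N`: what sits on its double bond? You find a trans alkene, where C6 carries a cyanomethyl group and one hydrogen, and C9 carries a methyl group and one hydrogen. What happens at the ends of the chain? N2-C6 forms, and N5-C9 forms. And the double bonds? N2-N7 drops to a single bond, and C6-C9 drops to a single bond. No bond breaks. Where do you end up? In `CC(=O)N1[C@H](C)[C@@H](CC#N)N(C)N1C`, whose ring has five atoms, three nitrogens and two carbons, and whose drawing has no formal charges.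

Nothing was optimised in a solvent model: the gas-phase geometries are kept, and the energy in such a model is computed on them as they are; one level serves throughout, B3LYP-D3(BJ)/def2-SVP, and the energies are electronic; as its zero a barrier has the separated molecules. For this step a barrier of 4.8 kcal/mol in the gas phase stands beside one of 7.3 kcal/mol in a conductor-like polarizable continuum model of toluene, a shift of +2.5 kcal/mol with the change of medium. With 203 steps of this class counted, this change of medium moves the barrier by +2.3 kcal/mol in the median; +1.0 kcal/mol to +3.5 kcal/mol covers eight of ten steps; this step is one of the counted; it lies within that span. For a further step that belongs to this class, the barrier in the conductor-like model of toluene is estimated as the one in the gas phase plus 2.3 kcal/mol; the margin that goes with the estimate is 1.3 kcal/mol, the span's greatest distance from the median; such a margin leaves the continuum model's own error aside; more than half of the median shift is margin here (1.3 kcal/mol of 2.3 kcal/mol): the direction carries to a further step, the size much less so. Worked through for this step, 4.8 kcal/mol plus 2.3 kcal/mol equals 7.1 kcal/mol; in the conductor-like model of toluene the calculation finds 7.3 kcal/mol; the gap, 0.2 kcal/mol, lies inside the margin; had nothing been added, 2.5 kcal/mol would lie between the two. On the same geometries the more reliable ωB97M-V/def2-TZVP gives this step a gas-phase barrier of 12.4 kcal/mol.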